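Question: for the step `C[C:3](C)=[CH:6][CH2:4][O:5][S@:2](=O)C1CCC1>>C[C:3](C)([CH:6]=[CH2:4])[S:2](=O)(C1CCC1)=[O:5]`, how high is the barrier at each level of theory applied to it, and by how much does each value differ from the value at the level where the structures were optimised?

At the saddle point the reacting atoms form a ring of five atoms: S2, O5, C4, C6 and C3. Read along that chain in the reactant, the sulfur S2 carries O5, O5 is joined to the methylene carbon C4, C4 is joined to C6, and C6 has a double bond to C3, which bears two methyl groups. S2 also holds a second oxygen and a four-membered carbon ring, and both stay on it. In the product S2 is bonded to C3, and O5 has parted from C4. So the C3-S2 bond forms and the C4-O5 bond breaks. C6-C4 rises to a double bond, C3-C6 drops to a single bond, and O5-S2 rises to a double bond. As drawn, from left to right, this step is a [2,3] rearrangement of an allyl sulfinate to an allyl sulfone.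

The saddle point and the minima on both sides were optimised at B3LYP-D3(BJ)/def2-SVP in the gas phase. Every other level in this answer is a single point on those structures. Three questions are open. How high does the saddle point stand above the reactant at each level? Where does the product stand against the reactant at each level? And how far does each barrier lie from the one at the level of the optimisation? What follows is electronic energy at B3LYP-D3(BJ)/def2-SVP in the gas phase, with each barrier counted from the reactant at its lowest located minimum, wherever nothing else is named.

Take the saddle point first. The rearrangement faces a 32.0 kcal/mol barrier at B3LYP-D3(BJ)/def2-SVP in the gas phase, in electronic energy, above the reactant at its lowest located minimum. The calculation then assigns the step a 34.7 kcal/mol barrier at B3LYP/def2-SVP//B3LYP-D3(BJ)/def2-SVP in the gas phase, in electronic energy, above the reactant at its lowest located minimum. Next comes a 41.6 kcal/mol barrier at M06-2X/6-31G(d)//B3LYP-D3(BJ)/def2-SVP in the gas phase, in electronic energy, above the reactant at its lowest located minimum. The step then carries a 34.1 kcal/mol barrier at ωB97M-V/def2-TZVP//B3LYP-D3(BJ)/def2-SVP in the gas phase, in electronic energy, above the reactant at its lowest located minimum. The remaining single point yields a 36.7 kcal/mol barrier at ωB97X-D/6-311+G(d,p)//B3LYP-D3(BJ)/def2-SVP in the gas phase, in electronic energy, above the reactant at its lowest located minimum.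

Now the product end of the step, where S2 holds C3 and both oxygens. The two minima are separated by a reaction energy of 1.5 kcal/mol at B3LYP-D3(BJ)/def2-SVP in the gas phase, in electronic energy, between the reactant and the product, each at its lowest located minimum. The next entry is a reaction energy of 5.3 kcal/mol at B3LYP/def2-SVP//B3LYP-D3(BJ)/def2-SVP in the gas phase, in electronic energy, between the reactant and the product, each at its lowest located minimum. Then comes a reaction energy of -0.9 kcal/mol at M06-2X/6-31G(d)//B3LYP-D3(BJ)/def2-SVP in the gas phase, in electronic energy, between the reactant and the product, each at its lowest located minimum. After it stands a reaction energy of -11.7 kcal/mol at ωB97M-V/def2-TZVP//B3LYP-D3(BJ)/def2-SVP in the gas phase, in electronic energy, between the reactant and the product, each at its lowest located minimum. The step closes with a reaction energy of -2.4 kcal/mol at ωB97X-D/6-311+G(d,p)//B3LYP-D3(BJ)/def2-SVP in the gas phase, in electronic energy, between the reactant and the product, each at its lowest located minimum.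

Back to the saddle point, for the third question, with the levels in the same order. To begin, from B3LYP-D3(BJ)/def2-SVP to B3LYP/def2-SVP//B3LYP-D3(BJ)/def2-SVP the barrier, counted from the reactant at its lowest located minimum, rises by 2.7 kcal/mol; both barriers are in electronic energy in the gas phase. Next, from B3LYP-D3(BJ)/def2-SVP to M06-2X/6-31G(d)//B3LYP-D3(BJ)/def2-SVP the barrier, counted from the reactant at its lowest located minimum, rises by 9.6 kcal/mol; both barriers are in electronic energy in the gas phase. Then, from B3LYP-D3(BJ)/def2-SVP to ωB97M-V/def2-TZVP//B3LYP-D3(BJ)/def2-SVP the barrier, counted from the reactant at its lowest located minimum, rises by 2.1 kcal/mol; both barriers are in electronic energy in the gas phase. Finally, from B3LYP-D3(BJ)/def2-SVP to ωB97X-D/6-311+G(d,p)//B3LYP-D3(BJ)/def2-SVP the barrier, counted from the reactant at its lowest located minimum, rises by 4.7 kcal/mol; both barriers are in electronic energy in the gas phase.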